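In the ketene `O=[C:1]=[CH:6]Cl`, C6 carries a chlorine atom and a hydrogen atom and is doubly bonded to C1, the carbon that bears the oxygen. In the ketene `O=[C:5]=[CH:4]C(F)(F)F`, C4 carries the trifluoromethyl group and a hydrogen atom and is doubly bonded to C5, which bears the other oxygen. The product `O=[C:1]1[C@H:6](Cl)[C:5](=O)[C@H:4]1C(F)(F)F` is a four-membered ring of C1, C6, C5 and C4. Its two carbonyl groups stand at C1 and C5, on opposite corners of the ring, while the chlorine atom stands on C6 and the trifluoromethyl group on C4. Each substituted carbon is thus joined to the carbonyl carbon of the other ketene: C6-C5 forms and C1-C4 forms. The drawn structures also show that C6-C1 drops to a single bond, and that C4-C5 drops to a single bond. As drawn, from left to right, this step is a [2+2] cycloaddition of two ketenes to a cyclobutane-1,3-dione.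

The saddle point of this step and the minima on both sides were optimised at B3LYP-D3(BJ)/def2-SVP in gas phase, and every other level enters as a single point on those structures. Three questions are open. How high does the saddle point stand above the two separated ketenes at the level of the geometry? What barrier does each other level give on the same structures? And what reaction energy belongs to each level? What follows is electronic energy at B3LYP-D3(BJ)/def2-SVP in the gas phase wherever nothing else is named, with each barrier counted from the separated molecules. For the saddle point joining the two ketenes, the calculation finds a barrier of 16.4 kcal/mol in electronic energy above the separated molecules at B3LYP-D3(BJ)/def2-SVP in the gas phase. A first single point on these structures yields a barrier of 21.7 kcal/mol in electronic energy above the separated molecules at B3LYP/def2-SVP//B3LYP-D3(BJ)/def2-SVP in the gas phase. A second functional on the same basis set arrives at a barrier of 19.3 kcal/mol in electronic energy above the separated molecules at ωB97X-D/def2-SVP//B3LYP-D3(BJ)/def2-SVP in the gas phase. One further single point, on another basis set, comes to a barrier of 19.5 kcal/mol in electronic energy above the separated molecules at ωB97X-D/6-311+G(d,p)//B3LYP-D3(BJ)/def2-SVP in the gas phase.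

Now the two ends of the step, the ketenes on one side and the four-membered ring on the other. The optimised minima give a -28.7 kcal/mol reaction energy in electronic energy between the separate, relaxed molecules of the two sides at B3LYP-D3(BJ)/def2-SVP in the gas phase. In the same order of single points, the first of them yields a -23.2 kcal/mol reaction energy in electronic energy between the separate, relaxed molecules of the two sides at B3LYP/def2-SVP//B3LYP-D3(BJ)/def2-SVP in the gas phase. The next one arrives at a -33.7 kcal/mol reaction energy in electronic energy between the separate, relaxed molecules of the two sides at ωB97X-D/def2-SVP//B3LYP-D3(BJ)/def2-SVP in the gas phase. The last one comes to a -29.4 kcal/mol reaction energy in electronic energy between the separate, relaxed molecules of the two sides at ωB97X-D/6-311+G(d,p)//B3LYP-D3(BJ)/def2-SVP in the gas phase.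

How far, then, does each barrier lie from the value at the level of the geometry? Taking the single points in the same order, set against B3LYP-D3(BJ)/def2-SVP, B3LYP/def2-SVP//B3LYP-D3(BJ)/def2-SVP raises the barrier, counted from the separated molecules, by 5.3 kcal/mol, both in electronic energy in the gas phase. For the second of them, set against B3LYP-D3(BJ)/def2-SVP, ωB97X-D/def2-SVP//B3LYP-D3(BJ)/def2-SVP raises the barrier, counted from the separated molecules, by 2.9 kcal/mol, both in electronic energy in the gas phase. For the third, set against B3LYP-D3(BJ)/def2-SVP, ωB97X-D/6-311+G(d,p)//B3LYP-D3(BJ)/def2-SVP raises the barrier, counted from the separated molecules, by 3.1 kcal/mol, both in electronic energy in the gas phase.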